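In the step `C[S@:5]([CH2:6][C:9](C=O)=[CH2:1])=[O:7]>>C[S:5][O:7][CH2:1][C:9](C=O)=[CH2:6]`, C1-O7 forms and C6-S5 breaks. In the drawn structures C9-C6 rises to a double bond, C1-C9 drops to a single bond, and S5-O7 drops to a single bond. The reacting atoms C1, C9, C6, S5 and O7 form a ring of five atoms at the transition state.

Two reactions run this way, and they differ in one group. The formyl member `[CH2:1]=[C:9](C=O)[CH2:6][S@@:5](C)=[O:7]` bears a formyl group on C9; the ethoxy member `[CH2:1]=[C:9]([CH2:6][S@@:5](C)=[O:7])OCC` bears an ethoxy group on the same atom. C9 is bonded to C1 and to C6, next to the atoms that gain and lose a bond, and the group itself stands outside the ring of reacting atoms. What does this one exchange do to the barrier? Which bond differs between the two transition states, and how evenly do the bonds change in each? Where does each step end?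

Barriers are counted from the reactant at its lowest located minimum; unless something else is named they are given in electronic energy, in the gas phase, at ωB97M-V/def2-TZVP//B3LYP-D3(BJ)/def2-SVP. In the calculation, from the formyl member to the ethoxy member the barrier in electronic energy above the reactant at its lowest located minimum at ωB97M-V/def2-TZVP//B3LYP-D3(BJ)/def2-SVP in the gas phase goes up by 8.6 kcal/mol, from 24.2 kcal/mol to 32.8 kcal/mol. A second pair of barriers stands beside these: the barrier in electronic energy above the reactant at its lowest located minimum at B3LYP-D3(BJ)/def2-SVP in the gas phase for the formyl member, 13.2 kcal/mol, is lower than that for the ethoxy member, 17.0 kcal/mol.

Now the transition states. The bond orders are of Wiberg's kind, in the IAO basis, at B3LYP-D3(BJ)/def2-SVP. The next bond to ask about is C6-S5, the one that breaks. In the optimised structures, the share of its change in bond order that C6-S5 has made at the transition state of the ethoxy member, 64%, is larger than that at the transition state of the formyl member, 44%. Then comes the bond that forms, C1-O7. Here the share of its change in bond order that C1-O7 has made at the transition state of the formyl member, 47%, is larger than that at the transition state of the ethoxy member, 39%. How do the two bonds stand inside each member? At the transition state of the formyl member, C1-O7 and C6-S5 are about equally far along, and at the transition state of the ethoxy member, C6-S5 is further along than C1-O7. How far have the two come on average? The mean share of their change in bond order that the two forming and breaking bonds have made at the transition state of the ethoxy member, 52%, is larger than that at the transition state of the formyl member, 46%. How evenly do they change? The synchronicity at the transition state of the ethoxy member, 0.76, is smaller than that at the transition state of the formyl member, 0.97. Along the path, the transition state is central in both members.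

Where does each step end? As computed, the reaction energy in electronic energy between the separate, relaxed molecules of the two sides at ωB97M-V/def2-TZVP//B3LYP-D3(BJ)/def2-SVP in the gas phase for the formyl member, 3.5 kcal/mol, and that for the ethoxy member, 2.7 kcal/mol, are about the same. Does the progress of the breaking bond go along with the barrier in this pair?

In this pair the lower barrier in electronic energy above the reactant at its lowest located minimum at ωB97M-V/def2-TZVP//B3LYP-D3(BJ)/def2-SVP in the gas phase goes with the smaller share of its change in bond order that C6-S5 has made at the transition state.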